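`C/[CH:2]=[CH:4]/[CH:9]=[CH2:7].Fc1cc(F)cc(C[CH:1]=[O:5])c1`

Note to self, on the ring of atoms in which the bonds change: at the saddle point the reacting atoms C2, C4, C9, C7, O5 and C1 form a ring of six, and the shape there is exo. The step as drawn: `C/[CH:2]=[CH:4]/[CH:9]=[CH2:7].Fc1cc(F)cc(C[CH:1]=[O:5])c1>>C[C@@H:2]1[CH:4]=[CH:9][CH2:7][O:5][C@H:1]1Cc1cc(F)cc(F)c1`.

The step drawn here, read from left to right, is a hetero-Diels-Alder reaction of a diene with a heterodienophile.

Read the left side slowly. The diene `[CH2:7]=[CH:9]/[CH:4]=[CH:2]/C` carries a methyl group on C2, and C7 is its methylene end. The heterodienophile `[O:5]=[CH:1]Cc1cc(F)cc(F)c1` has C1 doubly bonded to O5, and C1 also carries a methylene group linked to a benzene ring with two fluorine atoms. C2-C1 forms and C7-O5 forms, and these are the two new bonds. C4-C9 rises to a double bond. C2-C4 drops to a single bond. C9-C7 drops to a single bond. C1-O5 drops to a single bond. In the product, `C[C@@H:2]1[CH:4]=[CH:9][CH2:7][O:5][C@H:1]1Cc1cc(F)cc(F)c1`, C2 keeps the methyl group and C1 keeps the methylene link to the fluorinated benzene ring.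

The saddle point and the minima on both sides were optimised at B3LYP-D3(BJ)/def2-SVP, and each of the other levels is a single point on those structures. So, two open questions. How high is this barrier at each level? How far does the number differ from one level to the next?

Unless something else is named, an energy here is an electronic energy at B3LYP-D3(BJ)/def2-SVP in the gas phase and a barrier is counted from the separated molecules.

Shifts before barriers, one name after another, beginning with the name that shares its opening letters with the geometry's own. Set against B3LYP-D3(BJ)/def2-SVP, B3LYP/6-31G(d)//B3LYP-D3(BJ)/def2-SVP raises the barrier, counted from the separated molecules, by 10.2 kcal/mol; both barriers are in electronic energy in the gas phase. Next on my list, set against B3LYP-D3(BJ)/def2-SVP, M06-2X/def2-TZVP//B3LYP-D3(BJ)/def2-SVP raises the barrier, counted from the separated molecules, by 6.2 kcal/mol; both barriers are in electronic energy in the gas phase. Last, set against B3LYP-D3(BJ)/def2-SVP, ωB97X-D/6-311+G(d,p)//B3LYP-D3(BJ)/def2-SVP raises the barrier, counted from the separated molecules, by 5.3 kcal/mol; both barriers are in electronic energy in the gas phase.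

Now the barriers themselves, in the same order, with the reference level at the head. The starting point of those shifts is a 19.4 kcal/mol barrier at B3LYP-D3(BJ)/def2-SVP in the gas phase, in electronic energy, above the separated molecules. The first single point brings a 29.6 kcal/mol barrier at B3LYP/6-31G(d)//B3LYP-D3(BJ)/def2-SVP in the gas phase, in electronic energy, above the separated molecules. For the second, the calculation has a 25.6 kcal/mol barrier at M06-2X/def2-TZVP//B3LYP-D3(BJ)/def2-SVP in the gas phase, in electronic energy, above the separated molecules. The third comes out at a 24.7 kcal/mol barrier at ωB97X-D/6-311+G(d,p)//B3LYP-D3(BJ)/def2-SVP in the gas phase, in electronic energy, above the separated molecules.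

What do the same four levels say about the energy between the two sides of the step? The geometry's own level yields a -26.8 kcal/mol reaction energy at B3LYP-D3(BJ)/def2-SVP in the gas phase, in electronic energy, between the separate, relaxed molecules of the two sides. The first single point brings a -17.9 kcal/mol reaction energy at B3LYP/6-31G(d)//B3LYP-D3(BJ)/def2-SVP in the gas phase, in electronic energy, between the separate, relaxed molecules of the two sides. Then comes a -27.9 kcal/mol reaction energy at M06-2X/def2-TZVP//B3LYP-D3(BJ)/def2-SVP in the gas phase, in electronic energy, between the separate, relaxed molecules of the two sides. The list closes with a -27.9 kcal/mol reaction energy at ωB97X-D/6-311+G(d,p)//B3LYP-D3(BJ)/def2-SVP in the gas phase, in electronic energy, between the separate, relaxed molecules of the two sides.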